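Look at the drawing, and start with the groups on the reacting atoms: `CC[C@@H]1C[N:3]([Si:2](C)(C)C)[C:9]1=[O:8]>>CC[C@@H]1C[N:3]=[C:9]1[O:8][Si:2](C)(C)C`. On the left, N3 carries a trimethylsilyl group, whose silicon is Si2, and it is bonded to a ring methylene and to C9. C9 is a carbonyl carbon with O8 as its oxygen, and its other neighbour is a ring carbon bearing an ethyl group and one hydrogen. As drawn, from left to right, this step is a 1,3-shift of a silyl group from nitrogen to oxygen.

What kind of molecule stands on the left? It is an amide closed into a ring. How many atoms does that ring have? Four: three carbons and one nitrogen. And on the right? The ring now holds a carbon-nitrogen double bond, and the silyl group stands on an oxygen outside the ring, which makes the molecule a silyl imidate. Which bonds are new, and which are gone? Si2-O8 forms and Si2-N3 breaks. N3-C9 rises to a double bond, and C9-O8 drops to a single bond. What do the reacting atoms carry on the right? N3 has two neighbours, the ring methylene and C9, and it bears neither silicon nor hydrogen. O8 has two neighbours as well, C9 and Si2. C9 has three: N3, O8 and the ring carbon with the ethyl group.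

A reaction energy is the difference between the reactant and the product, each at its lowest located minimum; the energies are electronic, in the gas phase; both levels are run on one set of geometries, from B3LYP-D3(BJ)/def2-SVP. For this step the calculation gives a reaction energy of 12.6 kcal/mol at B3LYP-D3(BJ)/def2-SVP and of 10.7 kcal/mol at B3LYP-D3(BJ)/def2-TZVP: a shift of -1.9 kcal/mol. Within the class, over 198 counted steps, the same change of level shifts the reaction energy by -1.7 kcal/mol in the median, by -2.3 kcal/mol to -1.5 kcal/mol in eight of ten; this step, one of those counted, lies inside that span. For a further step in this class, the reaction energy at B3LYP-D3(BJ)/def2-TZVP is estimated as the one at B3LYP-D3(BJ)/def2-SVP less 1.7 kcal/mol, usually to within 0.6 kcal/mol, that span's farthest reach from its median; the margin tells how well the one level can stand in for the other in this class, not how accurate either is. This step by the rule: 12.6 kcal/mol less 1.7 kcal/mol comes to 10.9 kcal/mol; the value computed at B3LYP-D3(BJ)/def2-TZVP is 10.7 kcal/mol; the difference, 0.2 kcal/mol, is inside the margin.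

How often such an estimate holds was counted on some computed cases of the class; for further cases it may hold less often.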